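One group separates the two alkenes: `C/[CH:6]=[CH:1]\OC(F)(F)F` carries a trifluoromethoxy group on C1, where `C/[CH:6]=[CH:1]\CC#N` carries a cyanomethyl group. Everything else is shared, the methyl group on C6 and the azide `CS(=O)(=O)N=[N+]=[N-]` included. For the trifluoromethoxy member the step is drawn as `CS(=O)(=O)[N:8]=[N+:3]=[N-:5].C/[CH:6]=[CH:1]\OC(F)(F)F>>CS(=O)(=O)[N:8]1[N:3]=[N:5][C@@H:1](OC(F)(F)F)[C@H:6]1C`. N5-C1 forms, N8-C6 forms, and a ring of five atoms closes. The varied group therefore stands on an atom that gains a bond, joined to C1 through an oxygen in one member and through a methylene carbon in the other.

A careful reader needs three things settled here. What does this one exchange at C1 do to the barrier? What do the two saddle points look like, bond by bond? And where does each step end? Each question needs its own number, and the energies need their terms stated. For the energies, what follows is electronic energy at ωB97M-V/def2-TZVP on geometries from B3LYP-D3(BJ)/def2-SVP in the gas phase, with each barrier counted from the separated molecules, wherever nothing else is named. Between the two alkenes, going from the cyanomethyl member to the trifluoromethoxy member raises the barrier in electronic energy above the separated molecules at ωB97M-V/def2-TZVP//B3LYP-D3(BJ)/def2-SVP in the gas phase by 5.4 kcal/mol, from 17.2 kcal/mol to 22.6 kcal/mol.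

That figure describes the heights alone, and the structures still have to be examined. For those, by bond order is meant the Wiberg bond order in the IAO basis, by charge the IAO charge, at B3LYP-D3(BJ)/def2-SVP. Where along the path do the saddle points stand? The transition state is early in both members. The change sits on C1, and the bond to ask about there is N5-C1, read beside its partner N8-C6. N8-C6 at the transition state of the cyanomethyl member, 2.18 Å, is longer than N5-C1, 2.12 Å. Turning to the trifluoromethoxy member, N8-C6 at the transition state of the trifluoromethoxy member, 2.17 Å, is longer than N5-C1, 2.13 Å.

Do the two members part at these bonds, or on the atoms around them? The two members are about the same in the N8-C6 distance, the N5-C1 distance, the charge on N8, the charge on N5 and the charge on C6, all at the transition state. What, then, of the charge on the carbon that bears the varied group? In the calculation, the charge on C1 at the transition state of the cyanomethyl member, -0.15 e, is more negative than that at the transition state of the trifluoromethoxy member, 0.03 e.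

Now the far end of the path: how do the two products compare with their starting molecules? Here, the reaction energy in electronic energy between the separate, relaxed molecules of the two sides at ωB97M-V/def2-TZVP//B3LYP-D3(BJ)/def2-SVP in the gas phase for the trifluoromethoxy member, -28.7 kcal/mol, is higher than that for the cyanomethyl member, -31.6 kcal/mol.

One doubt remains: does the effect on the barrier hang on the method? For comparison, the barrier in electronic energy above the separated molecules at B3LYP-D3(BJ)/def2-SVP in the gas phase for the cyanomethyl member, 9.3 kcal/mol, is lower than that for the trifluoromethoxy member, 15.4 kcal/mol.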